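Two bonds to make and two to break define the step `CO[C:1](C)([NH2:9])[CH2:6]O.[NH:3]=[CH2:2]>>[H]/[N:9]=[C:1](\C)OC.O[CH2:6][CH2:2][NH2:3]`. C6-C2 and N3-H9 form, while C6-C1 and H9-N9 break. C1-N9 rises to a double bond and C2-N3 drops to a single bond. Read from the structures, the carbon C6 with its hydroxyl group leaves C1 and attaches to C2, and the hydrogen H9 passes from N9 to N3. C1 keeps its methyl and methoxy groups and ends up in `[H]/[N:9]=[C:1](\C)OC`, while C6, C2 and N3 end up in one chain in `[NH2:3][CH2:2][CH2:6]O`. At the saddle point the reacting atoms form a ring of six atoms: C1, C6, C2, N3, H9 and N9. The saddle point and the minima on both sides were optimised at B3LYP-D3(BJ)/def2-SVP, and every other level in this discussion is a single point on those geometries. How high does this saddle point stand at the level of its own geometry? How far from that value do the other two levels place it? And what energy separates the two sides of the step at each of the three?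

What follows is electronic energy at B3LYP-D3(BJ)/def2-SVP in the gas phase wherever nothing else is named, with each barrier counted from the separated molecules. The step itself carries a 59.1 kcal/mol barrier in electronic energy above the separated molecules at B3LYP-D3(BJ)/def2-SVP in the gas phase. A second level removes the dispersion term and leaves the basis set unchanged. On the same structures the calculation gives a 65.4 kcal/mol barrier in electronic energy above the separated molecules at B3LYP/def2-SVP//B3LYP-D3(BJ)/def2-SVP in the gas phase. A third level changes both the functional and the basis set. Its single point on those structures comes to a 68.3 kcal/mol barrier in electronic energy above the separated molecules at M06-2X/def2-TZVP//B3LYP-D3(BJ)/def2-SVP in the gas phase.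

Now the two sides of the step. The geometry's own level comes first, with a reaction energy of -14.0 kcal/mol in electronic energy between the separate, relaxed molecules of the two sides at B3LYP-D3(BJ)/def2-SVP in the gas phase. The second level yields a reaction energy of -16.4 kcal/mol in electronic energy between the separate, relaxed molecules of the two sides at B3LYP/def2-SVP//B3LYP-D3(BJ)/def2-SVP in the gas phase. The third level, again a single point, yields a reaction energy of -14.5 kcal/mol in electronic energy between the separate, relaxed molecules of the two sides at M06-2X/def2-TZVP//B3LYP-D3(BJ)/def2-SVP in the gas phase.

The barriers now return, this time as shifts against the geometry's own level. How much does the dispersion term contribute at this saddle point? At B3LYP-D3(BJ)/def2-SVP, in electronic energy, the D3(BJ) dispersion term lowers the barrier, counted from the separated molecules, by 6.3 kcal/mol. And how far does the third level stand from the level of the geometry? In electronic energy in the gas phase, the change from B3LYP-D3(BJ)/def2-SVP to M06-2X/def2-TZVP//B3LYP-D3(BJ)/def2-SVP raises the barrier, counted from the separated molecules, by 9.2 kcal/mol.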